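`CC(=O)[C@H:9]([CH2:6]C(F)(F)F)[O:2][CH:3]=[O:4]`

I start with the ring of six atoms at the transition state: H6, C6, C9, O2, C3 and O4. The step as drawn is `CC(=O)[C@H:9]([CH2:6]C(F)(F)F)[O:2][CH:3]=[O:4]>>CC(=O)/[CH:9]=[CH:6]/C(F)(F)F.[O:2]=[CH:3][OH:4]`. I read the two sides atom by atom. H6 leaves C6 for O4: H6-C6 breaks and H6-O4 forms. C9-O2 breaks as well. C6-C9 rises to a double bond. O2-C3 rises to a double bond, and C3-O4 drops to a single bond. The trifluoromethyl group stays on C6, and the carbonyl group stays on C9. The step drawn here, read from left to right, is an ester pyrolysis (syn elimination of an acid from a carboxylic or carbonic ester).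

Now I put down what is open. How high is the saddle point of this step? How far does that one number move when I change the kind of energy? How far does it move when I keep the geometries and change the level? And where does the step end?

I fix my terms before any energy. Unless the sentence names something else, read every energy as electronic energy at ωB97M-V/def2-TZVP on geometries from B3LYP-D3(BJ)/def2-SVP in the gas phase and every barrier as measured from the reactant at its lowest located minimum. My base figure for this saddle point is a barrier of 51.5 kcal/mol at ωB97M-V/def2-TZVP//B3LYP-D3(BJ)/def2-SVP in the gas phase, in electronic energy, above the reactant at its lowest located minimum.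

I go through the kinds of energy one at a time. Zero-point energy is the energy that a molecule's vibrations keep in their lowest state. With that term included, I write down a barrier of 47.0 kcal/mol at ωB97M-V/def2-TZVP//B3LYP-D3(BJ)/def2-SVP in the gas phase, in electronic energy with zero-point energy, above the reactant at its lowest located minimum. Enthalpy gives a barrier of 47.1 kcal/mol at ωB97M-V/def2-TZVP//B3LYP-D3(BJ)/def2-SVP in the gas phase, in enthalpy, above the reactant at its lowest located minimum. For free energy I take a barrier of 47.2 kcal/mol at ωB97M-V/def2-TZVP//B3LYP-D3(BJ)/def2-SVP in the gas phase, in free energy (harmonic, 1 atm), above the reactant at its lowest located minimum. The treatment of low modes brings a barrier of 46.9 kcal/mol at ωB97M-V/def2-TZVP//B3LYP-D3(BJ)/def2-SVP in the gas phase, in free energy (low modes after Grimme, 1 atm), above the reactant at its lowest located minimum. The standard state is the last switch, and it brings a barrier of 47.2 kcal/mol at ωB97M-V/def2-TZVP//B3LYP-D3(BJ)/def2-SVP in the gas phase, in free energy (harmonic, 1 M), above the reactant at its lowest located minimum and a barrier of 46.9 kcal/mol at ωB97M-V/def2-TZVP//B3LYP-D3(BJ)/def2-SVP in the gas phase, in free energy (low modes after Grimme, 1 M), above the reactant at its lowest located minimum.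

Now I hold the structures still and turn to the levels. In the calculation, with the saddle point and the minima on both sides kept as optimised at B3LYP-D3(BJ)/def2-SVP, the barrier in electronic energy above the reactant at its lowest located minimum in the gas phase comes to 46.8 kcal/mol at B3LYP-D3(BJ)/def2-SVP, 51.2 kcal/mol at ωB97X-D/6-311+G(d,p), 51.9 kcal/mol at ωB97X-D/def2-SVP and 51.5 kcal/mol at ωB97M-V/def2-TZVP. I note the shifts against the level of the geometries. In electronic energy in the gas phase, the change from B3LYP-D3(BJ)/def2-SVP to ωB97X-D/6-311+G(d,p)//B3LYP-D3(BJ)/def2-SVP raises the barrier, counted from the reactant at its lowest located minimum, by 4.4 kcal/mol. In electronic energy in the gas phase, the change from B3LYP-D3(BJ)/def2-SVP to ωB97X-D/def2-SVP//B3LYP-D3(BJ)/def2-SVP raises the barrier, counted from the reactant at its lowest located minimum, by 5.1 kcal/mol.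

That leaves the end of the step. The step has a reaction energy of 7.7 kcal/mol at B3LYP-D3(BJ)/def2-SVP in the gas phase, in electronic energy, between the minima at the two ends of the path. It also has a reaction energy of 8.7 kcal/mol at ωB97M-V/def2-TZVP//B3LYP-D3(BJ)/def2-SVP in the gas phase, in electronic energy, between the minima at the two ends of the path.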